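Student: How high is the barrier of this step, and which of its many numbers should I call the barrier?

Tutor: Let us go slowly, and start with the drawing: `CC=[C:6]=[O:3].CC(C)(C)[CH:2]=[C:1]=O>>C/C=[C:6]1/[O:3][C:1](=O)[C@@H:2]1C(C)(C)C`. C2 carries a tert-butyl group and one hydrogen, and it is double-bonded to C1, which also bears an oxygen. C6 is double-bonded to O3 and to the carbon that bears the methyl group. The step drawn here, read from left to right, is a [2+2] cycloaddition of two ketenes to a 4-alkylidene beta-lactone (the diketene type). Two bonds form, C2-C6 and C1-O3. C2-C1 drops to a single bond, and C6-O3 drops to a single bond. The product carries a four-membered ring.

Before any calculation, one might ask what these structures promise. The forecaster reasoned that both sets of orbitals must engage in a four-center geometry. It expected the substituents on both partners to make the barrier a little higher than for bare ketenes. The forecaster reasoned that trading two pi bonds for two new single bonds should release energy, but it expected the four-membered ring to take back a good part of that gain.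

Now we can turn to the calculation. What follows is electronic energy at ωB97M-V/def2-TZVP on geometries from B3LYP-D3(BJ)/def2-SVP in the gas phase wherever nothing else is named, with each barrier counted from the separated molecules. For the saddle point the calculation gives a barrier in electronic energy above the separated molecules at ωB97M-V/def2-TZVP//B3LYP-D3(BJ)/def2-SVP in the gas phase that comes to 20.9 kcal/mol. On the height itself, the blind forecast of 32.0 kcal/mol for the barrier in electronic energy above the separated molecules at ωB97M-V/def2-TZVP//B3LYP-D3(BJ)/def2-SVP in the gas phase was 11.1 kcal/mol too high.

That is only the first rung of a ladder, so let us climb it one kind of energy at a time. The second rung holds a barrier in electronic energy with zero-point energy above the separated molecules at ωB97M-V/def2-TZVP//B3LYP-D3(BJ)/def2-SVP in the gas phase that comes to 22.4 kcal/mol. The third rung holds a barrier in enthalpy above the separated molecules at ωB97M-V/def2-TZVP//B3LYP-D3(BJ)/def2-SVP in the gas phase that comes to 21.5 kcal/mol. Next comes a barrier in free energy (harmonic, 1 atm) above the separated molecules at ωB97M-V/def2-TZVP//B3LYP-D3(BJ)/def2-SVP in the gas phase that comes to 35.5 kcal/mol. A different handling of the softest vibrations brings a barrier in free energy (low modes after Grimme, 1 atm) above the separated molecules at ωB97M-V/def2-TZVP//B3LYP-D3(BJ)/def2-SVP in the gas phase that comes to 35.8 kcal/mol.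

One more convention remains. The standard state of a free energy for dissolved molecules is a chosen concentration of each species, taken as molar, in place of a chosen gas pressure. With that convention the step stands at a barrier in free energy (harmonic, 1 M) above the separated molecules at ωB97M-V/def2-TZVP//B3LYP-D3(BJ)/def2-SVP in the gas phase that comes to 33.6 kcal/mol. The same convention with the softer vibrations handled differently brings a barrier in free energy (low modes after Grimme, 1 M) above the separated molecules at ωB97M-V/def2-TZVP//B3LYP-D3(BJ)/def2-SVP in the gas phase that comes to 34.0 kcal/mol.

So far every count began with the two ketenes apart. They can also sit together first, at the reactant end of the path, and that minimum is a second place to start. Here the calculation reaches a barrier in electronic energy above the complex of the two partners at ωB97M-V/def2-TZVP//B3LYP-D3(BJ)/def2-SVP in the gas phase that comes to 24.1 kcal/mol. The same saddle point also stands at a barrier in free energy (harmonic, 1 M) above the complex of the two partners at ωB97M-V/def2-TZVP//B3LYP-D3(BJ)/def2-SVP in the gas phase that comes to 28.4 kcal/mol. Counted from the complex of the two partners the barrier in electronic energy at B3LYP-D3(BJ)/def2-SVP in the gas phase is 4.8 kcal/mol higher than counted from the separated molecules. One caution: in a basis of this size each partner borrows the other's basis functions once the two are close, which lowers the complex and the transition state by a few kcal/mol against the separated molecules (basis-set superposition).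

Where does the step lead? The balance of the whole step comes out as a reaction energy of -32.5 kcal/mol in electronic energy between the separate, relaxed molecules of the two sides at ωB97M-V/def2-TZVP//B3LYP-D3(BJ)/def2-SVP in the gas phase. The blind forecast of -18.0 kcal/mol for the reaction energy in electronic energy between the separate, relaxed molecules of the two sides at ωB97M-V/def2-TZVP//B3LYP-D3(BJ)/def2-SVP in the gas phase was 14.5 kcal/mol too high. The path itself spans a reaction energy of -29.3 kcal/mol in electronic energy between the minima at the two ends of the path at ωB97M-V/def2-TZVP//B3LYP-D3(BJ)/def2-SVP in the gas phase. The step ends with a reaction energy of -27.5 kcal/mol in electronic energy between the minima at the two ends of the path at B3LYP-D3(BJ)/def2-SVP in the gas phase.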